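Which bonds have to be made and broken in `N#C[CH:8]=[CH2:7].C[CH2:2][CH3:9]>>C[CH:2]=[CH2:9].N#C[CH2:8][CH3:7]`? What is called its class here: steps of two public data sets, computed anew, whose bonds form, break and change in order between the same elements and in the same pattern as this one's. You have two bonds to make: H2-C8 forms and H9-C7 forms. You have two to break: C2-H2 breaks and C9-H9 breaks. Two further bonds stay in place with a new order: C2-C9 rises to a double bond, and C8-C7 drops to a single bond.

Who are the partners? One is acrylonitrile, a chain of three carbons with a carbon-carbon double bond between C8 and C7. A cyano group stands on C8, which also bears one hydrogen, and C7 is a methylene end with two hydrogens. The other partner is propane, a saturated chain of three carbons. C2 is its central carbon, and it bears a methyl group, C9, H2 and one further hydrogen. C9 is a terminal carbon with three hydrogens, and H9 is one of them. So you see that the two hydrogens in question stand on neighbouring carbons of propane, and that the two carbons receiving them are the two ends of the double bond in acrylonitrile. Look at the equation as a whole: two neutral molecules react, two neutral molecules form, and no third species is drawn.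

What do the reacting atoms make at the saddle point? They form a ring of six atoms: read round it and you meet C2, H2, C8, C7, H9 and C9, and then C2 again.

And what is new in the products? Propene carries its double bond at the far end from its methyl group, with C2 bearing that methyl group and one hydrogen, and C9 bearing two hydrogens. Propionitrile has a saturated chain, with C8 bearing the cyano group and two hydrogens, and C7 now a methyl carbon.

Electronic energies in the gas phase, barriers from the separated molecules; both levels on geometries from B3LYP-D3(BJ)/def2-SVP. The barrier of this step: 46.6 kcal/mol at M06-2X/def2-TZVP; 47.7 kcal/mol at ωB97M-V/def2-TZVP; the move, +1.1 kcal/mol. Over 71 steps of the class, computed alike, that change has a median of +0.4 kcal/mol; its middle eight tenths run from -0.2 kcal/mol to +1.1 kcal/mol: this step lies at the upper edge of that span. Between M06-2X/def2-TZVP and ωB97M-V/def2-TZVP the class's median move is small, +0.4 kcal/mol: on a next step of this class computed alike it is the allowance that counts: 0.7 kcal/mol around the barrier at M06-2X/def2-TZVP with the median added, as in eight of ten or more of these steps. This step's own sum, 47.0 kcal/mol, misses its barrier at ωB97M-V/def2-TZVP by 0.7 kcal/mol: within the allowance; with nothing added the two barriers lie 1.1 kcal/mol apart; this step is one of the 71 steps counted.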